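Question: for the step `[H]/N=[C:4]([C:2](=O)O)/[CH:9]=[CH:1]\N>>N=[C:4]=[CH:9][CH:1](N)[C:2](=O)O`, what did a forecast made from the structures alone give for the barrier, for the two changing bond lengths and for the position of the transition state, and what does the calculation give on each item?

The forecaster could see the reactant `[H]/N=[C:4]([C:2](=O)O)/[CH:9]=[CH:1]\N`, the product `N=[C:4]=[CH:9][CH:1](N)[C:2](=O)O`, the list of changing bonds, the level of theory and the medium. It could see no energy, no length and no bond order from the calculation. The drawn structures say this much. In the reactant the carboxyl carbon C2 is bonded to C4, which also carries the imine nitrogen. In the product C2 is bonded to C1, which carries the amino group. C2-C1 forms and C2-C4 breaks. C4-C9 rises to a double bond and C9-C1 drops to a single bond. The reacting atoms C2, C4, C9 and C1 form a ring of four atoms at the transition state.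

The forecaster pictured a bridged arrangement with C2 partly bonded to both C4 and C1. The forecaster reasoned that the carboxyl group could depart with some carbanion character. The forecaster argued that the remaining three-carbon fragment would then be a cation supported by the nitrogen lone pairs at both of its termini. That ionic contribution was expected to bring the barrier below that of an unassisted carbon shift. The forecaster thought that C2-C4 would nevertheless need to be almost completely cleaved before the new bond could compensate, so it expected the barrier to remain considerable. The forecaster judged the product to be the less favourable arrangement of the same bonds, so it expected the product to lie above the reactant. From this the forecaster inferred that the transition state should look like the product. It expected the migrating carbon to stand closer to C1 than to C4.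

Now the calculation, geometry first. The saddle point shows C2-C1 at 2.23 Å and C2-C4 at 1.93 Å at the transition state. To read the bonding a convention is needed: by bond order is meant the Wiberg bond order in the IAO basis, by charge the IAO charge, at B3LYP-D3(BJ)/def2-SVP on the data set's geometries. The calculation gives a C2-C1 bond order of 0.27 at the transition state and a C2-C4 bond order of 0.45. Along the carbon chain it gives a C4-C9 bond order of 1.58 and a C9-C1 bond order of 1.08. On how far the changing bonds have come: C2-C1 stands at 29% of its change in bond order, and C2-C4 stands at 51% of its change in bond order. For the pair as a whole, on average the two forming and breaking bonds stand at 40% of their change in bond order. The charges on the three carbons of the shift are 0.35 e on C2, 0.19 e on C4 and 0.09 e on C1.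

For the energies a convention applies: the level is B3LYP-D3/TZVP in the gas phase and the energies are given in electronic energy, unless something else is named; a barrier is counted from the reactant as the data set optimised it on its own. Bond orders and charges are ours, at B3LYP-D3(BJ)/def2-SVP on the geometries of the RGD1 data set; the energies are that set's own, at B3LYP-D3/TZVP; the set assigned the saddle point to this reaction with a trained classifier, and it reports no path followed from it at a DFT level. The calculation gives a barrier of 76.5 kcal/mol in electronic energy at B3LYP-D3/TZVP in the gas phase (above the reactant as the data set optimised it on its own). Between the two sides it gives a reaction energy of 15.4 kcal/mol in electronic energy at B3LYP-D3/TZVP in the gas phase (between the molecules of the two sides, each as the data set optimised it on its own). For the back reaction it gives a reverse barrier of 61.1 kcal/mol in electronic energy at B3LYP-D3/TZVP in the gas phase (above the product as the data set optimised it on its own).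

The verdicts, item by item. On the barrier: the blind forecast of 41.0 kcal/mol for the barrier in electronic energy at B3LYP-D3/TZVP in the gas phase (above the reactant as the data set optimised it on its own) was 35.5 kcal/mol too low. On the forming bond: the blind forecast of 2.05 Å for C2-C1 at the transition state was 0.18 Å too short. On the breaking bond: the forecast of 2.22 Å for C2-C4 was 0.29 Å too long. On the position of the transition state: the blind forecast that the transition state would be late does not hold: the transition state is early.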